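Bonds to account for in `c1c2c(ccnc2ccc1F)OC1CC[N:9]([C@@H](C)C(=O)Nc2ccc(Cl)cc2)CC1.Fc1ccc(cc1)[CH2:5][Br:1]>>C[C@@H](C(=O)Nc1ccc(Cl)cc1)[N@+:9]1([CH2:5]c2ccc(F)cc2)CC[C@H](Oc2ccnc3ccc(F)cc23)CC1.[Br-:1]`: N9-C5 forms and C5-Br1 breaks. What happens here is an SN2 attack on an alkyl halide by a tertiary amine.

Now the drawn partners. The substrate has a six-membered saturated ring with one nitrogen in it. That nitrogen is N9. Its three carbon neighbours are two ring methylene groups and a side-chain carbon bearing a methyl group and an amide carbonyl, and the amide nitrogen carries a para-chlorophenyl ring. Across the ring from N9, a ring carbon bears an ether oxygen joined to a fluorinated quinoline. In the fluorobenzyl bromide, C5 is a methylene group between Br1 and a para-fluorophenyl ring. On the product side, N9 has four carbon neighbours and a formal positive charge, and Br1 stands alone as bromide with a formal negative charge.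

Conventions for these notes: GFN2-xTB provided charges and Wiberg bond orders. Open questions for the saddle point: how long are N9-C5 and C5-Br1, what bond order does each carry, and which partner gives up electrons? And how high does the barrier lie?

Lengths come in three pictures. The fluorobenzyl bromide shows C5-Br1 of length 1.97 Å at the path's reactant end. The two changing bonds meet at C5, and the computation returns N9-C5 measuring 1.95 Å and C5-Br1 at 2.65 Å in the transition state. The cation shows an N9-C5 length of 1.54 Å at the product end.

What about bond orders? The computed structure shows an N9-C5 bond order of 0.39 in the transition structure and a C5-Br1 bond order of 0.41.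

Which way does charge go between the partners? The substrate has given up charge at the saddle point, and the fluorobenzyl bromide has taken up charge at the transition state.

That leaves the height. For this, counting starts at the separated molecules, in gas-phase free energy (low modes treated after Grimme, 1 atm and 298 K), except where stated. Both energies and geometries were obtained with OrbMol v2 (a neural network potential). The step comes with a barrier that comes to 40.9 kcal/mol. The barrier comes from a single initial conformer. The potential was trained to match ωB97M-V/def2-TZVPD.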